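In `O=[C:7]=[CH:9]Cl.CCO[CH:4]=[CH2:1]>>CCO[C@@H:4]1[C:7](=O)[C@@H:9](Cl)[CH2:1]1` the bonds to be made are C9-C1 and C7-C4, and C9-C7 and C4-C1 each drop to a single bond. The step drawn here, read from left to right, is a [2+2] cycloaddition of a ketene with an alkene to a cyclobutanone. The ketene is chloroketene, `O=[C:7]=[CH:9]Cl`, a three-atom cumulated chain that runs from the oxygen through C7 to C9. C7 is the central carbon of that chain: it has a double bond to the oxygen and a double bond to C9, and it bears no hydrogen. C9 stands at the end of the chain and bears one chlorine atom and one hydrogen. The alkene is ethyl vinyl ether, `CCO[CH:4]=[CH2:1]`. Its C4 bears the ethoxy group, attached through the ether oxygen, and one hydrogen, while C1 is a methylene end with two hydrogens and no other substituent. The labels pair the atoms of the two molecules in one particular way: the central ketene carbon C7 is joined to the oxygen-bearing alkene carbon C4, and the chlorine-bearing C9 is joined to the methylene end C1. The chlorine atom, the ethoxy group and the oxygen on C7 stay attached where they are, and none of their bonds stands among the bonds that change. The product, `CCO[C@@H:4]1[C:7](=O)[C@@H:9](Cl)[CH2:1]1`, contains a new four-membered carbon ring made up of C1, C4, C7 and C9, with the ketone at C7, the ethoxy group on C4 and the chlorine on C9, flanking that ketone on its two sides. C4 and C9 are drawn as stereocentres, each bearing one hydrogen. Both barriers are electronic energies in the gas phase, counted from the separated molecules, on geometries from B3LYP-D3(BJ)/def2-SVP. This step's barrier is 16.3 kcal/mol at B3LYP-D3(BJ)/def2-SVP and 21.7 kcal/mol at ωB97M-V/def2-TZVP: it moves by +5.4 kcal/mol. Over 86 steps of the class, computed alike, that change has a median of +5.5 kcal/mol; its middle eight tenths run from +4.8 kcal/mol to +6.7 kcal/mol: this step lies inside that span. A next step of this class computed alike: its barrier at B3LYP-D3(BJ)/def2-SVP plus the class's median, give or take 1.2 kcal/mol, is what to expect at ωB97M-V/def2-TZVP: it held in eight of ten or more of these steps. On this step itself 16.3 kcal/mol with the median added gives 21.8 kcal/mol, 0.1 kcal/mol from the 21.7 kcal/mol at ωB97M-V/def2-TZVP: within that allowance.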